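Start at the reactant end of the path, with the two molecules as drawn: `COC(=O)[N:4]=[N+:1]=[N-:3].C[C:8]#[C:2]C1CCC1>>COC(=O)[n:4]1[n:1][n:3][c:8](C)[c:2]1C1CCC1`. The step drawn here, read from left to right, is a 1,3-dipolar cycloaddition of an azide to an alkyne. The azide `COC(=O)[N:4]=[N+:1]=[N-:3]` has three nitrogens in a chain, with N1 in the middle. N4 bears the methoxycarbonyl group through the carbonyl carbon and is double-bonded to N1, which carries a formal positive charge; N3, at the other terminus of the chain, carries a formal negative charge. The alkyne `C[C:8]#[C:2]C1CCC1` has its triple bond between C2 and C8. C2 bears a cyclobutyl group, a four-membered carbon ring, and C8 bears a methyl group. On the left, N4 and C2 belong to different molecules, as do N3 and C8.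

Reading across the arrow, two bonds form, N4-C2 and N3-C8, and each joins a terminus of the nitrogen chain to one carbon of the triple bond. The molecule on the right holds a five-membered ring of three nitrogens and two carbons, and the formal charges are gone. C2 and C8 stay joined, as do N1 and N3, and all four atoms are now ring members. The methoxycarbonyl group stays on N4, which now neighbours the carbon with the cyclobutyl group, and the methyl group stays on C8, which now neighbours N3.

Two conventions apply to the numbers from here on: here the level is B3LYP-D3(BJ)/def2-SVP in the gas phase, energies are told in electronic energy and a barrier is measured from the complex of the two partners, save where something else is named, and by bond order is meant the Wiberg bond order in the IAO basis. The path runs in one stage.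

How high is the transition state? The calculation finds a barrier that comes to 20.9 kcal/mol above the complex of the two partners, in electronic energy at B3LYP-D3(BJ)/def2-SVP in the gas phase. Beside it stands a barrier that comes to 25.1 kcal/mol above the complex of the two partners, in electronic energy at ωB97M-V/def2-TZVP//B3LYP-D3(BJ)/def2-SVP in the gas phase.

Where on the path does this saddle point lie? The transition state is reached at 29% of the stretch of the path in which the bonds change.

How far have the two forming bonds come at that saddle point? At the transition state the two forming bonds stand, on average, at 22% of their change in bond order; under 40% counts as early and over 60% as late, so it is early; the per cent of the stretch measures something else, the place on the way.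

What lengths and bond orders do N4-C2 and N3-C8 have at a point past the transition state? The point at 48% of the stretch of the path in which the bonds change has an electronic energy at B3LYP-D3(BJ)/def2-SVP in the gas phase of 15.1 kcal/mol above the complex of the two partners, with 2.13 Å for N4-C2 (bond order 0.43), 1.79 Å for N3-C8 (0.66).

Then N4-C2 and N3-C8 again: the point at 100% of that stretch has an energy of -36.0 kcal/mol, with 1.49 Å for N4-C2 (bond order 1.09), 1.39 Å for N3-C8 (1.22).

The point at 100% of that stretch is not the path's end: its energy stands 21.6 kcal/mol above the minimum at the product end of the path. The calculation gives a reaction energy of -57.6 kcal/mol between the minima at the two ends of the path, in electronic energy at B3LYP-D3(BJ)/def2-SVP in the gas phase.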